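Start with who sits where in `CCC[C:5]#[N+:7][S-:8].c1coc([C:6]#[CH:4])n1>>CCC[c:5]1[n:7][s:8][c:6](-c2ncco2)[cH:4]1`. On the left-hand partner, a propyl chain hangs on C5, and C5 is triple-bonded to N7, which carries the formal plus charge. Beyond N7 comes S8, with the formal minus charge. On the alkyne, C6 carries an oxazole ring, joined through the ring carbon between its oxygen and its nitrogen, while C4 at the other end carries only a hydrogen.

Two bonds form: C5-C4 and S8-C6. Those two links close a ring of five atoms, running C5, N7, S8, C6, C4. In the drawn product, C4 stands between the carbon with the propyl chain and the carbon with the oxazole. C5-N7 and C4-C6, both triple bonds on the left, are ring bonds on the right.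

As drawn, from left to right, this step is a 1,3-dipolar cycloaddition of a nitrile sulfide to an alkyne.

The saddle point and the minima on both sides were optimised at B3LYP-D3(BJ)/def2-SVP, and every other level here is a single point on those geometries. For a chemist deciding how much to trust one barrier, the questions are plain. How high is it at the level that found the geometry? What do the other levels give for this same saddle point? How far does each one stand from the first?

Energies are given in electronic energy at B3LYP-D3(BJ)/def2-SVP in the gas phase, unless something else is named, and a barrier is counted from the separated molecules. For the saddle point as optimised, the calculation gives a barrier of 4.7 kcal/mol in electronic energy above the separated molecules at B3LYP-D3(BJ)/def2-SVP in the gas phase. The first single point, on the same functional name and basis set, has a barrier of 11.8 kcal/mol in electronic energy above the separated molecules at B3LYP/def2-SVP//B3LYP-D3(BJ)/def2-SVP in the gas phase. The next one brings a new functional name and gives a barrier of 9.2 kcal/mol in electronic energy above the separated molecules at M06-2X/6-31G(d)//B3LYP-D3(BJ)/def2-SVP in the gas phase. The third single point, with a new basis set as well, comes out at a barrier of 11.0 kcal/mol in electronic energy above the separated molecules at ωB97X-D/6-311+G(d,p)//B3LYP-D3(BJ)/def2-SVP in the gas phase.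

What about the whole step, from the two starting molecules to the finished ring? The optimised structures carry a -84.6 kcal/mol reaction energy in electronic energy between the separate, relaxed molecules of the two sides at B3LYP-D3(BJ)/def2-SVP in the gas phase. The first single point has a -77.0 kcal/mol reaction energy in electronic energy between the separate, relaxed molecules of the two sides at B3LYP/def2-SVP//B3LYP-D3(BJ)/def2-SVP in the gas phase. The second gives a -85.6 kcal/mol reaction energy in electronic energy between the separate, relaxed molecules of the two sides at M06-2X/6-31G(d)//B3LYP-D3(BJ)/def2-SVP in the gas phase. The third gives a -85.2 kcal/mol reaction energy in electronic energy between the separate, relaxed molecules of the two sides at ωB97X-D/6-311+G(d,p)//B3LYP-D3(BJ)/def2-SVP in the gas phase.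

Now back to the barrier, and to the gap between each single point and the level of the geometry, in the same order. The names of the first pair differ by the dispersion term. For that pair, at B3LYP-D3(BJ)/def2-SVP, in electronic energy, the D3(BJ) dispersion term lowers the barrier, counted from the separated molecules, by 7.1 kcal/mol. Next, in electronic energy in the gas phase, the change from B3LYP-D3(BJ)/def2-SVP to M06-2X/6-31G(d)//B3LYP-D3(BJ)/def2-SVP raises the barrier, counted from the separated molecules, by 4.5 kcal/mol. Finally, in electronic energy in the gas phase, the change from B3LYP-D3(BJ)/def2-SVP to ωB97X-D/6-311+G(d,p)//B3LYP-D3(BJ)/def2-SVP raises the barrier, counted from the separated molecules, by 6.3 kcal/mol.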